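The ring of atoms in which the bonds change has six members, and in the reactant `[CH2:8]=[CH:4][O:5][CH2:1]/[CH:3]=[CH:9]/C(=O)CC` these atoms still form an open chain: C9, C3 and C1 lie on one side of the ether oxygen O5, with C4 and C8 on the other. Along this chain, C9 and C3 are the two carbons of an internal alkene, drawn trans. C1 is a methylene carbon joined to C3 and to O5. C4 and C8 are the two carbons of a terminal alkene, with C4 attached to O5 and C8 as the methylene end. C3 and C4 each carry one hydrogen and no other substituent. The one substituent on the chain stands on C9, which also bears a hydrogen: the carbonyl group of a ketone, whose carbon carries an ethyl group and lies outside the ring of six.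

In the reaction `CCC(=O)/[CH:9]=[CH:3]/[CH2:1][O:5][CH:4]=[CH2:8]>>CCC(=O)[C@@H:9]([CH2:8][CH:4]=[O:5])[CH:3]=[CH2:1]`, the two ends of the chain are joined: C8-C9 forms and O5-C1 breaks in the same step. C4-O5 rises to a double bond, and C1-C3 rises to a double bond. C8-C4 drops to a single bond, and C3-C9 drops to a single bond. At the transition state, the six reacting atoms form a boat.

The product is `[CH2:1]=[CH:3][C@H:9]([CH2:8][CH:4]=[O:5])C(=O)CC`. O5, the ether oxygen of the reactant, is now the oxygen of an aldehyde, with C4 as its carbonyl carbon, and C8 is a methylene group linking C4 to C9. C3 and C1 now make up a terminal vinyl group, with C1 as its methylene end. The ketone with its ethyl group remains on C9, which is now a saturated carbon bearing four different groups: the hydrogen, the ketone, the vinyl group and the aldehyde-bearing methylene. The product is drawn with one defined configuration at this centre.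

For this reaction's class there is a card, counted over 54 reactions that we computed ourselves; as drawn, each is a Claisen-type [3,3]-sigmatropic rearrangement of an allyl vinyl or allyl aryl ether, sulfide or amine, and each has a path that joins its two ends; all of them are computed here along the path that passes through a boat-shaped saddle point, start from a 6-substituted allyl vinyl ether, and vary in the (E) group on the end carbon of the allyl part. At ωB97M-V/def2-TZVP//B3LYP-D3(BJ)/def2-SVP in the gas phase, all energies are electronic; a barrier counts from the minimum at the reactant end of the path. The card's barriers have a median of 37.1 kcal/mol; eight of ten lie between 35.6 kcal/mol and 38.0 kcal/mol. As an estimate for a member left out, the median of the others has a mean absolute error of 0.7 kcal/mol; for 93% of the members it lies within two kcal/mol. For this reaction the estimate, the median of the other members, is 37.1 kcal/mol. Its calculated barrier is 37.6 kcal/mol. That lies inside the span of the card's middle eight tenths. At 0.5 kcal/mol too low, the estimate's miss is about as large as the card's mean error of 0.7 kcal/mol. At the saddle point, C8-C9: between 2.40 Å and 2.48 Å in eight of ten of the card's reactions, 2.45 Å by the card's estimate, 2.46 Å in the calculation; O5-C1: between 1.98 Å and 2.08 Å in eight of ten of the card's reactions, 2.03 Å by the card's estimate, 2.01 Å in the calculation. As judged by how far its bonds have changed, the saddle point is central.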